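The bonds to be made and broken can be read from the labelled reaction `C[C@@H:9]1[CH:4]=[C:2](c2cccc(Cl)c2)[CH2:7][S:1]1(=O)=O>>C/[CH:9]=[CH:4]\[C:2](c1cccc(Cl)c1)=[CH2:7].O=[S:1]=O`. C9-S1 breaks and C7-S1 breaks, which frees S1 with its two oxygens as sulfur dioxide, `O=[S:1]=O`. C9-C4 rises to a double bond, C2-C7 rises to a double bond, and C4-C2 drops to a single bond. The carbon chain through C9, C4, C2 and C7 stays intact and ends up as the diene `[CH2:7]=[C:2](/[CH:4]=[CH:9]\C)c1cccc(Cl)c1`. The reactant `C[C@@H:9]1[CH:4]=[C:2](c2cccc(Cl)c2)[CH2:7][S:1]1(=O)=O` holds a five-membered ring of S1, C9, C4, C2 and C7, with a methyl group on C9 and a chlorophenyl group on C2. As drawn, from left to right, this step is a cheletropic loss of sulfur dioxide from a 3-sulfolene to a diene. The saddle point of this step and the minima on both sides were optimised at B3LYP-D3(BJ)/def2-SVP, and every other level named below is a single point on those geometries. How high does the saddle point stand above the reactant, and what is the reaction energy? How far do these two numbers differ from one level to the next?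

Energies are given in electronic energy at B3LYP-D3(BJ)/def2-SVP in the gas phase, unless something else is named, and a barrier is counted from the reactant at its lowest located minimum. For this loss of sulfur dioxide, the calculation finds a barrier in electronic energy above the reactant at its lowest located minimum at B3LYP-D3(BJ)/def2-SVP in the gas phase that comes to 23.7 kcal/mol. Between the two sides stands a 12.1 kcal/mol reaction energy in electronic energy between the separate, relaxed molecules of the two sides at B3LYP-D3(BJ)/def2-SVP in the gas phase.

The first of the other levels changes both the functional and the basis set. Its single points give a barrier in electronic energy above the reactant at its lowest located minimum at M06-2X/6-311+G(d,p)//B3LYP-D3(BJ)/def2-SVP in the gas phase that comes to 32.2 kcal/mol. The two sides are separated by a 16.6 kcal/mol reaction energy in electronic energy between the separate, relaxed molecules of the two sides at M06-2X/6-311+G(d,p)//B3LYP-D3(BJ)/def2-SVP in the gas phase. Set against B3LYP-D3(BJ)/def2-SVP, M06-2X/6-311+G(d,p)//B3LYP-D3(BJ)/def2-SVP raises the barrier, counted from the reactant at its lowest located minimum, by 8.5 kcal/mol, both in electronic energy in the gas phase.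

The next level keeps the basis set of the geometry's own level and changes the functional. Computed here is a barrier in electronic energy above the reactant at its lowest located minimum at ωB97X-D/def2-SVP//B3LYP-D3(BJ)/def2-SVP in the gas phase that comes to 32.8 kcal/mol. The reaction itself comes with a 15.6 kcal/mol reaction energy in electronic energy between the separate, relaxed molecules of the two sides at ωB97X-D/def2-SVP//B3LYP-D3(BJ)/def2-SVP in the gas phase. Set against B3LYP-D3(BJ)/def2-SVP, ωB97X-D/def2-SVP//B3LYP-D3(BJ)/def2-SVP raises the barrier, counted from the reactant at its lowest located minimum, by 9.1 kcal/mol, both in electronic energy in the gas phase.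

The remaining level keeps that functional and moves on one basis set. Here the calculation arrives at a barrier in electronic energy above the reactant at its lowest located minimum at ωB97X-D/def2-TZVP//B3LYP-D3(BJ)/def2-SVP in the gas phase that comes to 38.1 kcal/mol. The step as a whole carries a 20.0 kcal/mol reaction energy in electronic energy between the separate, relaxed molecules of the two sides at ωB97X-D/def2-TZVP//B3LYP-D3(BJ)/def2-SVP in the gas phase. Set against B3LYP-D3(BJ)/def2-SVP, ωB97X-D/def2-TZVP//B3LYP-D3(BJ)/def2-SVP raises the barrier, counted from the reactant at its lowest located minimum, by 14.4 kcal/mol, both in electronic energy in the gas phase.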